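The bonds to be made in `C[N-:7][N+:6]#[C:9]C(F)(F)F.C[C:3]#[CH:8]>>C[n:7]1[n:6][c:9](C(F)(F)F)[cH:8][c:3]1C` are C9-C8 and N7-C3. The step drawn here, read from left to right, is a 1,3-dipolar cycloaddition of a nitrile imine to an alkyne. The nitrile imine `C[N-:7][N+:6]#[C:9]C(F)(F)F` is an open chain of three reacting atoms: N7 carries a methyl group and the negative formal charge, N6 carries the positive formal charge, and C9 is triple-bonded to N6 and carries a trifluoromethyl group. The alkyne `[CH:8]#[C:3]C` has a hydrogen on C8 and a methyl group on C3. The two new bonds close the five-membered ring of `C[c:3]1[cH:8][c:9](C(F)(F)F)[n:6][n:7]1C`: C9, with its trifluoromethyl group, now has C8 as a neighbour, and N7, with its methyl group, now has C3 as a neighbour. The two methyl groups stand on adjacent ring atoms, and C8, with its hydrogen, lies between C9 and C3. C9-N6 and C8-C3 are triple bonds as drawn in the reactants and ring bonds as drawn in the product, which carries no formal charges. Geometries from B3LYP-D3(BJ)/def2-SVP; on them electronic energies in the gas phase, barriers from the separated molecules. Between B3LYP/def2-SVP and B3LYP-D3(BJ)/def2-SVP this step's barrier moves by -5.3 kcal/mol: from 9.2 kcal/mol to 3.9 kcal/mol. Over 112 steps of the class, computed alike, that change has a median of -6.0 kcal/mol; its middle eight tenths run from -7.6 kcal/mol to -4.8 kcal/mol: this step lies inside that span. What to allow for on a next step of this class computed alike: 1.6 kcal/mol around the barrier at B3LYP/def2-SVP with the class's median added, as in eight of ten or more of these steps. With nothing added this step's barrier at B3LYP/def2-SVP lies 5.3 kcal/mol from the one at B3LYP-D3(BJ)/def2-SVP; the class's median brings it to 3.2 kcal/mol, which is 0.7 kcal/mol off: within the allowance. This step is one of the 112 steps counted.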